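Which bonds have to be made and broken in `c1ccc([C:6]2=[N:3][C@H:8](c3ccccc3)[CH2:4]2)cc1>>c1ccc([C:6](/[N:3]=[CH:8]\c2ccccc2)=[CH2:4])cc1`? C4-C8 breaks, and the drawing shows no new link between atoms that were apart. C6-N3 drops to a single bond. C4-C6 rises to a double bond. N3-C8 rises to a double bond. The reactant is drawn with a four-membered ring, and the product is an open chain carrying the same two phenyl groups.

The step drawn here, read from left to right, is a four-electron ring opening of a 1-azetine.

What has to be known about this step? How high the saddle point stands over the reactant, whether that height depends on the kind of energy quoted, from which point it is counted, and where the step ends. A barrier quoted with none of this attached cannot be checked, so the conventions come before any figure. Barriers are counted from the reactant at its lowest located minimum; unless something else is named they are given in electronic energy, in the gas phase, at ωB97M-V/def2-TZVP//B3LYP-D3(BJ)/def2-SVP. The step carries a 39.6 kcal/mol barrier in electronic energy above the reactant at its lowest located minimum at ωB97M-V/def2-TZVP//B3LYP-D3(BJ)/def2-SVP in the gas phase.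

Bare electronic energy is only the start of the ladder. What happens once zero-point energy enters? Going from electronic energy to electronic energy with zero-point energy at B3LYP-D3(BJ)/def2-SVP in the gas phase lowers the barrier, counted from the reactant at its lowest located minimum, by 1.9 kcal/mol. The barrier of this kind comes out as a 37.7 kcal/mol barrier in electronic energy with zero-point energy above the reactant at its lowest located minimum at ωB97M-V/def2-TZVP//B3LYP-D3(BJ)/def2-SVP in the gas phase.

The enthalpy of activation is the enthalpy of the transition state minus the enthalpy of the reactant. What does it come to here? Going from electronic energy to enthalpy at B3LYP-D3(BJ)/def2-SVP in the gas phase lowers the barrier, counted from the reactant at its lowest located minimum, by 1.9 kcal/mol. The step has a 37.7 kcal/mol barrier in enthalpy above the reactant at its lowest located minimum at ωB97M-V/def2-TZVP//B3LYP-D3(BJ)/def2-SVP in the gas phase.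

Does the figure stay put once free energy is asked for? The calculation has a 38.3 kcal/mol barrier in free energy (harmonic, 1 atm) above the reactant at its lowest located minimum at ωB97M-V/def2-TZVP//B3LYP-D3(BJ)/def2-SVP in the gas phase. Going from electronic energy to free energy (harmonic, 1 atm) at B3LYP-D3(BJ)/def2-SVP in the gas phase lowers the barrier, counted from the reactant at its lowest located minimum, by 1.3 kcal/mol.

Do the low modes deserve a separate look? Treated after Grimme, they leave the step with a 38.0 kcal/mol barrier in free energy (low modes after Grimme, 1 atm) above the reactant at its lowest located minimum at ωB97M-V/def2-TZVP//B3LYP-D3(BJ)/def2-SVP in the gas phase. Going from electronic energy to free energy (low modes after Grimme, 1 atm) at B3LYP-D3(BJ)/def2-SVP in the gas phase lowers the barrier, counted from the reactant at its lowest located minimum, by 1.5 kcal/mol.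

One question remains for the free energy: what of the standard state? The harmonic count stands at a 38.3 kcal/mol barrier in free energy (harmonic, 1 M) above the reactant at its lowest located minimum at ωB97M-V/def2-TZVP//B3LYP-D3(BJ)/def2-SVP in the gas phase. The count with the low modes after Grimme stands at a 38.0 kcal/mol barrier in free energy (low modes after Grimme, 1 M) above the reactant at its lowest located minimum at ωB97M-V/def2-TZVP//B3LYP-D3(BJ)/def2-SVP in the gas phase.

From where is all this counted? Each figure so far starts from the zero named above. The minimum at the reactant end of the path is a starting point of its own, and from there the step has a 39.6 kcal/mol barrier in electronic energy above the minimum at the reactant end of the path at ωB97M-V/def2-TZVP//B3LYP-D3(BJ)/def2-SVP in the gas phase.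

Where does the step lead, once the ring has opened? The path closes with a -3.3 kcal/mol reaction energy in electronic energy between the minima at the two ends of the path at B3LYP-D3(BJ)/def2-SVP in the gas phase. The step has a 1.8 kcal/mol reaction energy in electronic energy between the minima at the two ends of the path at ωB97M-V/def2-TZVP//B3LYP-D3(BJ)/def2-SVP in the gas phase.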